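How far along its path does the saddle point of this step lie, and where does that position stand among the steps of its own class?

The answer starts at the reactant end of the path, before any bond has started to change, with the reaction as drawn: `O=[C:6]1[CH:3]=[CH:8][C@@:7]1(F)Cc1ccccc1>>O=[C:6]=[CH:3]/[CH:8]=[C:7](/F)Cc1ccccc1`. As drawn, from left to right, this step is an electrocyclic ring opening of a cyclobutenone to a vinylketene.

The reactant `O=[C:6]1[CH:3]=[CH:8][C@@:7]1(F)Cc1ccccc1` holds one four-membered ring, made of carbon alone, and one phenyl ring outside it. Going round the four-membered ring, the atoms are C6, C3, C8 and C7, with C7 bonded back to C6. C6 is the carbonyl carbon: it is double-bonded to oxygen, carries no hydrogen, and has C3 and C7 as its neighbours in the ring. C3 and C8 each carry one hydrogen and are joined by the double bond of the ring. C7 is the saturated ring carbon. It carries a fluorine and a benzyl group, which is a methylene carbon bearing the phenyl ring, and with C6 and C8 as its other two neighbours it is a stereocentre. Both groups other than hydrogen therefore stand on C7, and C8 next to it carries hydrogen alone.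

Now the bonds, read off the two structures. C6-C7 breaks. No new bond forms anywhere in this step. C6-C3 rises to a double bond. C8-C7 rises to a double bond. C3-C8 drops to a single bond.

The product `O=[C:6]=[CH:3]/[CH:8]=[C:7](/F)Cc1ccccc1` is an open chain. Read from the oxygen, it runs through C6, C3, C8 and C7, with double bonds from oxygen to C6 and from C6 to C3, a single bond from C3 to C8, and a double bond from C8 to C7. C7 still carries its fluorine and its benzyl group, but it now has three neighbours and is no longer a stereocentre. The phenyl ring and its methylene carbon are drawn the same on both sides, and so is the double bond from oxygen to C6.

The question now is where, between these two structures, the saddle point stands.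

At B3LYP-D3(BJ)/def2-SVP in the gas phase: electronic energies, counted from the minimum at the reactant end of the path; a bond's progress is the share made of its change in Wiberg bond order between the path's two ends. 24.8 kcal/mol up to the saddle point, -5.3 kcal/mol from end to end of the path. The saddle point has C6-C7 at 2.12 Å (bond order 0.39). There the breaking bond has come 60% of its way; in its class, 632 steps computed alike, the median is 59% and eight of ten lie between 56% and 63%: this step lies inside that span. Up to a reaction energy of -1.5 kcal/mol, their median, these steps make up the half with the lower reaction energies, with saddle points at a median of 58%; the other half at 60%: in this class the bonds have come less far at the saddle points of the steps with the lower reaction energies; this step is of the half with the lower reaction energies. Three classes, computed alike and ordered by their median reaction energies, each with that median and, behind it, the median of how far the bonds have come at its saddle points: 166 steps of the kind a 1,3-dipolar cycloaddition of a nitrile ylide to an alkene: -61.9 kcal/mol, 23%; 90 steps of the kind a Wolff rearrangement: -23.2 kcal/mol, 40%; this step's own class, 632 steps: -1.5 kcal/mol, 59%. Eight of ten or more of the steps of this step's class keep within 4 points of its median; allow for as much on a next step of the class; less far the lower that next step's reaction energy. At the more reliable ωB97M-V/def2-TZVP the median reaction energy for the 1,3-dipolar cycloaddition of a nitrile ylide to an alkene would be about -70 kcal/mol in place of -61.9 kcal/mol. At ωB97M-V/def2-TZVP the median reaction energy for the Wolff rearrangement would be about -33 kcal/mol in place of -23.2 kcal/mol.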